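Two new bonds have to be made in `O=C[C:5]([CH:3]=[CH2:7])=[CH2:2].C/[N:1]=[CH:4]/C1CC1>>C[N:1]1[CH2:7][CH:3]=[C:5](C=O)[CH2:2][C@H:4]1C1CC1`: C2-C4 and C7-N1. No bond is lost outright. C3-C7 drops to a single bond, C2-C5 drops to a single bond and C4-N1 drops to a single bond, while C5-C3 rises to a double bond. At the transition state the reacting atoms form a ring of six atoms, and the shape is endo, with the cyclopropyl group as the reference group. As drawn, from left to right, this step is a hetero-Diels-Alder reaction of a diene with a heterodienophile.

A chemist asking how hard this step is wants one number. How high is the barrier? Which energy is meant when somebody quotes it, and how far does the figure move from one kind of energy to the next? How far does it move when the same structures are priced with a different method? One saddle point can carry several correct figures, and each needs its label.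

What follows is electronic energy at ωB97M-V/def2-TZVP on geometries from B3LYP-D3(BJ)/def2-SVP in the gas phase, with each barrier counted from the separated molecules, wherever nothing else is named. Read that way, the calculation gives a 24.5 kcal/mol barrier above the separated molecules, in electronic energy at ωB97M-V/def2-TZVP//B3LYP-D3(BJ)/def2-SVP in the gas phase. That is the figure to hold on to while the other kinds of energy go by.

The next rung on the ladder is a 26.1 kcal/mol barrier above the separated molecules, in electronic energy with zero-point energy at ωB97M-V/def2-TZVP//B3LYP-D3(BJ)/def2-SVP in the gas phase. The enthalpy of activation is the heat that has to be put in, at constant pressure, to bring the separated molecules up to the saddle point. The following rung is a 25.2 kcal/mol barrier above the separated molecules, in enthalpy at ωB97M-V/def2-TZVP//B3LYP-D3(BJ)/def2-SVP in the gas phase.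

Free energy comes next, and it brings two choices of its own: the treatment of the low modes and the standard state. The plain harmonic treatment gives a 39.8 kcal/mol barrier above the separated molecules, in free energy (harmonic, 1 atm) at ωB97M-V/def2-TZVP//B3LYP-D3(BJ)/def2-SVP in the gas phase. Handling the low modes after Grimme gives a 40.2 kcal/mol barrier above the separated molecules, in free energy (low modes after Grimme, 1 atm) at ωB97M-V/def2-TZVP//B3LYP-D3(BJ)/def2-SVP in the gas phase. Switching the standard state, the harmonic treatment stands at a 37.9 kcal/mol barrier above the separated molecules, in free energy (harmonic, 1 M) at ωB97M-V/def2-TZVP//B3LYP-D3(BJ)/def2-SVP in the gas phase. With that same switch, the Grimme treatment stands at a 38.3 kcal/mol barrier above the separated molecules, in free energy (low modes after Grimme, 1 M) at ωB97M-V/def2-TZVP//B3LYP-D3(BJ)/def2-SVP in the gas phase.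

Now keep the structures and change only the method that prices them. The barrier in electronic energy above the separated molecules in the gas phase, always with the saddle point and the minima on both sides as optimised at B3LYP-D3(BJ)/def2-SVP, comes to 18.2 kcal/mol at B3LYP-D3(BJ)/def2-SVP, 18.5 kcal/mol at B3LYP-D3(BJ)/6-31G(d), 22.3 kcal/mol at B3LYP-D3(BJ)/def2-TZVP, 23.8 kcal/mol at ωB97X-D/6-311+G(d,p) and 24.5 kcal/mol at ωB97M-V/def2-TZVP. The first comparison keeps the functional and swaps the basis set. With B3LYP-D3(BJ)/def2-SVP as the reference, B3LYP-D3(BJ)/6-31G(d)//B3LYP-D3(BJ)/def2-SVP moves the barrier, counted from the separated molecules, by no more than 0.3 kcal/mol, in electronic energy in the gas phase: the two values count as about the same. A second basis set gets the same treatment. With B3LYP-D3(BJ)/def2-SVP as the reference, B3LYP-D3(BJ)/def2-TZVP//B3LYP-D3(BJ)/def2-SVP gives a barrier, counted from the separated molecules, that is 4.1 kcal/mol higher, in electronic energy in the gas phase. The last comparison changes functional and basis set alike. With B3LYP-D3(BJ)/def2-SVP as the reference, ωB97X-D/6-311+G(d,p)//B3LYP-D3(BJ)/def2-SVP gives a barrier, counted from the separated molecules, that is 5.6 kcal/mol higher, in electronic energy in the gas phase.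

Where does the step lead? The drawn product `C[N:1]1[CH2:7][CH:3]=[C:5](C=O)[CH2:2][C@H:4]1C1CC1` is a six-membered ring holding N1, with the aldehyde group on C5 and the cyclopropyl group on C4. The step closes with a -30.6 kcal/mol reaction energy between the minima at the two ends of the path, in electronic energy at B3LYP-D3(BJ)/def2-SVP in the gas phase. The path ends with a -32.6 kcal/mol reaction energy between the minima at the two ends of the path, in electronic energy at ωB97M-V/def2-TZVP//B3LYP-D3(BJ)/def2-SVP in the gas phase.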